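On seeing `C/[CH:8]=[C:3](\[OH:5])[CH2:2]C#N` and `[H]/[O+:5]=[C-:3]\[CH:8](C)[CH2:2]C#N`, the forecaster thought of a shift of the cyanomethyl group from one carbon to its neighbour. The structures as drawn say what has to happen. C2 is the methylene carbon that bears the cyano group, C3 bears the hydroxyl oxygen O5, and C8 bears the methyl group. C2-C3 breaks and C2-C8 forms. In the product C3 is bonded only to O5 and C8, and it is drawn with a negative formal charge beside a positive one on O5.

How high would such a step lie? The forecaster reasoned that the energy balance should decide the matter. It reasoned that the starting enol has every valence filled, and that the product with its divalent carbon should lie well above it. The forecaster assumed that the way back would have a barrier of its own, since a migrating carbon should have to carry its bonding pair through a bridged arrangement. The forward barrier was expected to be the energy difference of the two ends with that reverse barrier on top.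

What would the saddle point look like? The forecaster pictured C2 bridging C3 and C8, partly bonded to both. It reasoned that a step running so steeply upward should have a late transition state. The new bond to C8 was therefore expected to be well on its way to its final length, and the old bond to C3 was expected to be stretched well beyond it.

Now the geometry of the optimised saddle point, where the reacting atoms C2, C3 and C8 make a ring of three atoms. The vibrational analysis there yields a single imaginary frequency of 633i cm-1. As for the course of the step, the path has a single stage.

The bond that forms comes up next. The product minimum has C2-C8 at 1.54 Å at the product end of the path, and the saddle point has C2-C8 at 1.94 Å at the transition state. On this distance, the forecast of 1.80 Å for C2-C8 came out 0.14 Å too short, which counts as a hit.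

Then the bond that breaks. The reactant minimum has C2-C3 at 1.51 Å at the reactant end of the path, and the optimised saddle point shows C2-C3 at 1.89 Å at the transition state. The forecast of 2.05 Å for C2-C3 came out 0.16 Å too long.

How far have the two bonds come at that point? A word on the quantities is needed: the charges are IAO charges and the bond orders are of Wiberg's kind, in the IAO basis, at B3LYP-D3(BJ)/def2-SVP. The analysis assigns a C2-C8 bond order of 0.49 at the transition state and a C2-C3 bond order of 0.46. In terms of progress, C2-C8 has made 51% of its change in bond order, and C2-C3 has made 54% of its change in bond order. Over both bonds, the two forming and breaking bonds have made 52% of their change in bond order on average. Where the saddle point stands on the path: the blind forecast that the transition state would be late does not hold: the transition state is central.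

What remains is the energy. The convention is this: unless something else is named, an energy here is an electronic energy at ωB97M-V/def2-TZVP on geometries from B3LYP-D3(BJ)/def2-SVP in the gas phase, and a barrier is counted from the minimum at the reactant end of the path. Between the two ends the calculation finds a 50.5 kcal/mol reaction energy in electronic energy between the minima at the two ends of the path at ωB97M-V/def2-TZVP//B3LYP-D3(BJ)/def2-SVP in the gas phase. For the height of the saddle point, with the saddle point and the minima on both sides kept as optimised at B3LYP-D3(BJ)/def2-SVP, the barrier in electronic energy above the minimum at the reactant end of the path in the gas phase comes to 83.8 kcal/mol at B3LYP-D3(BJ)/def2-SVP, 83.1 kcal/mol at M06-2X/def2-TZVP and 81.9 kcal/mol at ωB97M-V/def2-TZVP. Against that height, the blind forecast of 58.0 kcal/mol for the barrier in electronic energy above the minimum at the reactant end of the path at ωB97M-V/def2-TZVP//B3LYP-D3(BJ)/def2-SVP in the gas phase came out 23.9 kcal/mol too low.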